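Take the forecaster's seat for a moment. It had the structures, the list of bonds that change, the level, the medium and the question, and it had no number from the calculation: no length, no energy, no bond order. You start from the same place, with this reaction: `C/[N:7]=[CH:5]\C.C[CH2:4][NH:8]O>>C[N:7]([CH:5](C)[NH:8]O)[CH2:4]C`. Partner A is `C/[CH:5]=[N:7]\C`, which bears C5 and N7, and partner B is `C[CH2:4][NH:8]O`, which bears C4 and N8.

What do the drawn structures tell you? In partner B the ethyl carbon C4 is bonded to N8, and N8 also carries the hydroxyl group. In partner A, C5 and N7 share a double bond. In the product N7 carries C4, and C5 carries N8. So C4-N8 breaks, C4-N7 forms, N8-C5 forms, and C5-N7 drops to a single bond.

How would somebody reason from here with no computer at hand? The forecaster pictured C4, N8, C5 and N7 in a ring of four atoms. It thought the ethyl carbon would pass from one nitrogen to the other in the same move as N8 added to C5. The forecaster argued that an alkyl shift through so small a ring should be costly. It reasoned that the two nitrogens could reach no linear arrangement around C4. It thought the small ring would force poor orbital overlap. The forecaster assumed that the bond from C4 to N8 would be largely broken before the new one was well formed. It inferred a value for the barrier from these penalties.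

And the shape of the saddle point? The forecaster pictured C4 roughly midway between the two nitrogens. It expected both bonds at C4 to be stretched beyond a normal single bond, with the bond to N8 slightly shorter than the bond to N7. The forecaster expected N8-C5 to be partly formed. It concluded that the transition state would be central, balanced between reactant and product.

Now turn to the calculation, and take the bond that breaks. You find C4-N8 at 1.46 Å at the reactant end of the path and C4-N8 at 2.08 Å at the transition state. The forecast of 2.05 Å for C4-N8 is 0.03 Å shorter than the calculated value and counts as a hit. And the bond that forms to the migrating carbon? The calculation places C4-N7 at 1.46 Å at the product end of the path and C4-N7 at 2.38 Å at the transition state. The forecast of 2.10 Å for C4-N7 is 0.28 Å shorter than the calculated value.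

What does all this cost? What follows is electronic energy at ωB97M-V/def2-TZVP on geometries from B3LYP-D3(BJ)/def2-SVP in the gas phase wherever nothing else is named, with each barrier counted from the complex of the two partners. How do the two ends of the path compare? The calculation gives a -13.5 kcal/mol reaction energy in electronic energy between the minima at the two ends of the path at ωB97M-V/def2-TZVP//B3LYP-D3(BJ)/def2-SVP in the gas phase. And how high is the pass between them? In the calculation, with the saddle point and the minima on both sides kept as optimised at B3LYP-D3(BJ)/def2-SVP, the barrier in electronic energy above the complex of the two partners in the gas phase comes to 70.9 kcal/mol at B3LYP-D3(BJ)/def2-SVP, 77.4 kcal/mol at M06-2X/def2-TZVP and 76.4 kcal/mol at ωB97M-V/def2-TZVP. The blind forecast of 47.0 kcal/mol for the barrier in electronic energy above the complex of the two partners at ωB97M-V/def2-TZVP//B3LYP-D3(BJ)/def2-SVP in the gas phase lies 29.4 kcal/mol under the calculated value.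

Where does that cost sit? Look at each partner in its transition-state shape. The electronic distortion energy of partner A at B3LYP-D3(BJ)/def2-SVP in the gas phase, 35.9 kcal/mol, is smaller than that of partner B, 68.3 kcal/mol. Against those two costs stands an electronic interaction energy of -38.0 kcal/mol between the two distorted partners at the transition state at B3LYP-D3(BJ)/def2-SVP in the gas phase.

Next come the electrons and the bonds. By bond order is meant the Wiberg bond order in the IAO basis, by charge the IAO charge, at B3LYP-D3(BJ)/def2-SVP. Which way does charge travel? Partner A has taken up 0.22 e of charge at the transition state, and partner B has given up 0.22 e of charge at the transition state. On the imine nitrogen you read -0.27 e on N7 at the reactant end of the path and -0.47 e on N7 at the transition state. The matching pair for the other nitrogen is -0.24 e on N8 at the reactant end of the path and -0.11 e on N8 at the transition state.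

How far has each bond come? For the bond from N8 to C5 the lengths are N8-C5 at 1.51 Å and N8-C5 at 1.47 Å at the product end of the path. Bond orders add N8-C5 with a bond order of 0.88 at the transition state, C4-N7 with a bond order of 0.40 and C4-N8 with a bond order of 0.40. The old double bond comes out with C5-N7 with a bond order of 1.13.

What moves as the system crosses the saddle point? The optimised structure has a single imaginary frequency of 373i cm-1. Of the stretching of the three forming and breaking bonds in the imaginary mode, C4-N8 makes up 55%, and of the stretching of the three forming and breaking bonds in the imaginary mode, C4-N7 makes up 43%. Of the stretching of the three forming and breaking bonds in the imaginary mode, N8-C5 makes up 2%.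

In what sequence do the bonds change? Along the path the bonds change in one stage, and along the path N8-C5 changes before C4-N7. The same goes for the breaking bond: along the path N8-C5 changes before C4-N8.

So where on the path does the saddle point stand? N8-C5 stands at 90% of its change in bond order at the transition state, C4-N7 stands at 40% of its change in bond order, and C4-N8 stands at 60% of its change in bond order. The three forming and breaking bonds have made 64% of their change in bond order on average. The blind forecast that the transition state would be central does not hold: the transition state is late.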